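`[Au+:6]<-1(<-[P:2](c2c(cccc2)-c2c(cccc2OC)OC)(C2CCCCC2)C2CCCCC2)<-[C:1](CN[C:4](/C=C2/CC(=O)N2)=[O:3])#[CH:5]1`

A: The organic partner is an amide with a terminal alkyne, and Au6 holds that alkyne side-on through C1 and C5. Past C1 come a methylene and the nitrogen, then C4 with O3 on it, and C4 also bears a vinyl link into a four-membered lactam ring. Here is the step: `[Au+:6]<-1(<-[P:2](c2c(cccc2)-c2c(cccc2OC)OC)(C2CCCCC2)C2CCCCC2)<-[C:1](CN[C:4](/C=C2/CC(=O)N2)=[O:3])#[CH:5]1>>[Au:6](<-[P:2](c1ccccc1-c1c(OC)cccc1OC)(C1CCCCC1)C1CCCCC1)/[CH:5]=[C:1]1\C[NH+]=[C:4](/C=C2\NC(=O)C2)[O:3]1`

B: What else sits on the metal?

A: At the start Au6 holds a dimethoxybiphenylyl dicyclohexylphosphine. The whole carries a single positive charge, and no counterion was included.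

B: And the step itself?

A: The step is the attack of an amide oxygen on an alkyne bound to gold. In the drawing C1-O3 forms, and Au6-C1 breaks. This is a single step of the cycle, from a complex taken as already formed.

B: In the final form Au6 sits on C5 alone, and C5 is a vinyl carbon attached to C1. The new five-membered ring holds C1, O3, C4, the nitrogen and the methylene, and the nitrogen there carries a hydrogen and the positive charge. The origin of both geometries and energies is a neural network potential, OrbMol v2.

A: Now the forecast.

B: The forecaster saw the structures, the type of step, the method and a remark on the start, and no number. The forecaster took the gold as slipped toward C5, which left C1 the more positive carbon and the natural target for a five-membered exo closure. It judged that the short methylene tether placed O3 well for attack on C1 from the face opposite the metal, with little strain. It thought the donating phosphine made the metal a somewhat weaker acid, while its size did not hinder attack from the far face. It read O3 as unusually nucleophilic, with the enamide of the lactam pushing electron density through the vinyl group to C4 and O3, and on that ground it looked for an early, low saddle point. It placed the main cost in slipping the metal to full attachment at C5 and bending the alkyne. The new carbon-oxygen bond, the gold-vinyl bond and the spread of charge over a protonated oxazoline then made the step clearly downhill in its view.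

A: What did the calculation find for the forming bond?

B: At the top C1-O3 is 2.09 Å, at the finish 1.47 Å. For C1-O3 in the transition state the guess was 2.10 Å, 0.01 Å too long.

A: And for the breaking one?

B: Au6-C1 runs from 2.31 Å through 2.67 Å at the top to 2.98 Å. The guess for Au6-C1 in the transition state, 2.60 Å, came out 0.07 Å too short.

A: What happens around C5?

B: Au6-C5 is 2.27 Å at the outset, 2.12 Å at the top and 2.06 Å at the finish. At the outset the angle Au6-C5-C1 is 77°, at the top 102°, at the finish 123°. C5-C1 is 1.25 Å at the top, against 1.22 Å at the outset and 1.31 Å at the finish. At the outset O3-C4 is 1.23 Å, at the top 1.25 Å, at the finish 1.30 Å.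

A: OrbMol v2 was fitted to ωB97M-V/def2-TZVPD, and a small network trained at this level on similar steps corrected the electronic energies.

B: And the phosphorus on gold?

A: The angle P2-Au6-C5 is 175° at the top and 174° at the finish. Gas-phase electronic energy is meant, counted from the starting form, except where stated.

B: The step climbs over an 8.1 kcal/mol barrier in electronic energy. The barrier rests on one initial conformer. On the barrier in electronic energy the forecaster named 9.0 kcal/mol, which is 0.9 kcal/mol too high.

A: The calculation also gives a free energy barrier of 7.4 kcal/mol at 298 K and one atmosphere (Grimme's treatment of low modes). The thermal terms were taken from the potential without the correction. The free energy of the step at 298 K comes to -8.7 kcal/mol.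

B: Counted from the start, the final form is 8.8 kcal/mol lower in electronic energy. That leaves 16.9 kcal/mol in electronic energy for the reverse step. The guess for end minus start in electronic energy, -16.0 kcal/mol, lay 7.2 kcal/mol too low.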